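Student: Which bonds have to be made and broken in `O=[C:3]1[CH2:8][C:4](C2CCC2)=[C:1](Cl)[CH2:7][O:9]1>>O=[C:3]=[O:9].Cl[C:1]([C:4](C1CCC1)=[CH2:8])=[CH2:7]`, and what barrier does that take?

Tutor: Two bonds break, C8-C3 and C7-O9, and no bond forms between atoms that start out unconnected. Everything else is a change of order in bonds already present. C8-C4 rises to a double bond. C1-C7 rises to a double bond. O9-C3 rises to a double bond, and C4-C1 drops to a single bond.

Now read that off the drawing. The reactant is a six-membered ring made of C3, C8, C4, C1, C7 and O9. C3 carries a carbonyl oxygen outside the ring and is joined to O9 inside it, so the ring holds an ester group. C8 is a methylene carbon joined to C3 and C4, and C7 is a methylene carbon joined to C1 and O9. C4 and C1 share the ring's one carbon-carbon double bond; C4 bears the cyclobutyl group and C1 bears the chlorine.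

The two bonds that break are the two that tie the pair C3 and O9 to the carbon chain. Cut both and the ring opens into two fragments. C3, O9 and the carbonyl oxygen leave as carbon dioxide, in which C3 has a double bond to each oxygen. The four carbons C8, C4, C1 and C7 stay behind as an open chain, a diene with C8 and C7 as its methylene ends. C4-C1 is the single bond joining its two double bonds. No hydrogen moves: C7 and C8 each keep their two hydrogens as they become those methylene ends. The chlorine stays on C1, the cyclobutyl group stays on C4, and no bond inside that four-membered ring changes.

Each number in a solvent rests on single points at the gas-phase geometries, in electronic energy at B3LYP-D3(BJ)/def2-SVP, and is set against the gas phase; the barrier is counted from the minimum at the reactant end of the path; up to 0.5 kcal/mol counts as about the same. The calculation finds a barrier of 39.7 kcal/mol in the gas phase. In the conductor-like model acetonitrile lowers the barrier by 2.4 kcal/mol and toluene lowers it by 1.2 kcal/mol. In SMD acetonitrile lowers the barrier by 1.8 kcal/mol and toluene lowers it by 0.5 kcal/mol: the second counts as about the same as in the gas phase. For toluene SMD leaves the barrier 0.7 kcal/mol above the conductor-like model's, the larger of the two gaps between the models. By charge is meant the IAO charge. The labelled atoms are the six ring atoms as drawn, C3, C8, C4, C1, C7 and O9, and at them C8-C3 and C7-O9 break, C8-C4, C1-C7 and O9-C3 rise to double bonds, and C4-C1 drops to a single bond. At the transition state the labelled atoms bear 0.29 e more charge, signs aside, than at the reactant end of the path. In every 100 steps computed alike whose labelled atoms bear over 0.10 e more charge, signs aside, at the transition state, acetonitrile in the conductor-like model lowers the barrier in 73, raises it in 7 and leaves it about the same in 20: this step belongs to the 73 with the lower barrier; in SMD acetonitrile lowers this step's barrier.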